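`C[N:3]1[C:9](=[O:7])[C:10](=[O:2])[C:4](C(=O)C(F)(F)F)=[C:5]1C(F)(F)F>>C/[N:3]=[C:5](\C(F)(F)F)[C:4](C(=O)C(F)(F)F)=[C:10]=[O:2].[C-:9]#[O+:7]`

`CC(=O)N(C)[C:4]1=[C:5](C(F)(F)F)[N:3](C)[C:9](=[O:7])[C:10]1=O>>CC(=O)N(C)[C:4](/[C:5](C(F)(F)F)=[N:3]/C)=[C:10]=O.[C-:9]#[O+:7]`

Read from left to right, both reactions drawn here are of one class: each is a loss of carbon monoxide from a pyrrole-2,3-dione to an imidoylketene.

A single group separates the two reactants: the group on C4 is a trifluoroacetyl group in the trifluoroacetyl member and an acetyl(methyl)amino group, bonded to C4 through its nitrogen, in the acetyl(methyl)amino member. The rest of the two structures is identical. Each reactant contains one five-membered ring. Going round it, the ring atoms are N3, C9, C10, C4 and C5. N3 bears a methyl group, C9 and C10 each bear a carbonyl oxygen, that on C9 being O7, and C5 bears a trifluoromethyl group; C4 and C5 are joined by a double bond. In both members two bonds break, N3-C9 and C9-C10, and no new bond forms. C9 leaves the ring with O7 as carbon monoxide, and the remaining atoms open into a chain. N3-C5 rises to a double bond, C4-C5 drops to a single bond, C10-C4 rises to a double bond, and C9-O7 rises to a triple bond. The varied group is on neither breaking bond: it sits on C4, next to C10, an end of C9-C10, and its own atom is one end of two bonds that change order. The second product, an imidoylketene, keeps this group on C4, now the carbon between the ketene unit at C10 and the imine unit at C5, whose nitrogen N3 bears the methyl group.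

Two barriers that lie 1.0 kcal/mol or less apart count as too close to call; both kinds of energy rest on the geometries computed at B3LYP-D3(BJ)/def2-SVP, and the harmonic frequencies are computed there too; either member's barrier starts from the reactant at its lowest located minimum; the level B3LYP-D3(BJ)/def2-SVP and the gas phase apply to every barrier here; a zero-point-corrected energy holds the electronic energy and the zero-point energy of the harmonic vibrations.

The trifluoroacetyl member's barrier stands at 42.3 kcal/mol and the acetyl(methyl)amino member's at 49.8 kcal/mol in electronic energy: the trifluoroacetyl member has the lower barrier, by 7.5 kcal/mol.

The barriers in the zero-point-corrected energy are 39.0 kcal/mol for the trifluoroacetyl member and 46.2 kcal/mol for the acetyl(methyl)amino member: the two lie 7.2 kcal/mol apart, and the trifluoroacetyl member has the lower barrier.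

Going from electronic energy to the zero-point-corrected energy, the barrier of the trifluoroacetyl member moves by -3.3 kcal/mol, that of the acetyl(methyl)amino member by -3.6 kcal/mol; taken as the acetyl(methyl)amino member's barrier less the trifluoroacetyl member's, the gap is +7.5 kcal/mol in electronic energy and +7.2 kcal/mol in the zero-point-corrected energy, a move of 0.3 kcal/mol.

Over 202 counted pairs, made of 139 reactions of this class, a single barrier moves by a median of 3.4 kcal/mol, the gap of a pair by a median of 0.1 kcal/mol, signs left aside; eight of ten gaps stay within 0.2 kcal/mol; where the gap is called in electronic energy, in 139 pairs, the order holds in the zero-point-corrected energy in 138, turns in none and is too close to call in 1; the count takes in this pair too.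

If a further pair of this class is in question, the gap in electronic energy stands for the gap in the zero-point-corrected energy, give or take 0.2 kcal/mol in eight cases of ten; a single barrier is another matter: its median move, 3.4 kcal/mol, is at least twice the gap's, 0.1 kcal/mol; what is counted is what the change of the kind of energy does to a pair's gap, not the error of the harmonic treatment.

Worked on this pair: a move of 0.3 kcal/mol, beyond the allowance of 0.2 kcal/mol; the trifluoroacetyl member has the lower barrier in electronic energy and in the zero-point-corrected energy alike: the order holds.

How often such an estimate holds was counted on some computed cases of the class; for further cases it may hold less often.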